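The fluoro member is drawn as `F[C+]([CH:6]=[CH2:8])[CH:1]=[CH2:7]>>FC1=[CH:1][CH2:7][CH2:8][CH+:6]1`, and the tert-butyl member as `CC(C)(C)[C+]([CH:6]=[CH2:8])[CH:1]=[CH2:7]>>CC(C)(C)C1=[CH:1][CH2:7][CH2:8][CH+:6]1`. The two reactions shown share their class: either one, taken from left to right as drawn, is a 4 pi electrocyclic ring closure of a pentadienyl cation. Common to both members is the open chain of five carbons on the left-hand side: C7 is double-bonded to C1, C8 is double-bonded to C6, and the middle carbon, bonded to C1 and C6, carries the formal positive charge. The right-hand side of each member is a five-membered carbon ring with one formal positive charge. The new bond in both is the single bond C8-C7, which closes that ring. C1-C7 drops to a single bond, and C8-C6 drops to a single bond. C1 is now double-bonded to the middle carbon of the former chain, and the formal positive charge stands on C6. The fluoro member bears a fluoro group on that middle carbon, the tert-butyl member a tert-butyl group there, on both sides of the reaction. That carbon is next to C1 and C6, and two bonds from C7 and from C8. In the solvent model no structure is relaxed again: reactants and products stand as optimised in the gas phase; what is compared throughout is the electronic reaction energy at B3LYP-D3(BJ)/def2-SVP; reaction energies are ranked with their signs, the more negative being the lower, and not ranked at 1.0 kcal/mol or less apart; right-hand side less left-hand side, taken between the reactant and the product, each at its lowest located minimum: that is either member's reaction energy. For the reaction energy in the gas phase the calculation returns -6.2 kcal/mol for the fluoro member and -19.5 kcal/mol for the tert-butyl member; the difference comes to 13.3 kcal/mol, and the lower value belongs to the tert-butyl member. In a conductor-like polarizable continuum model of toluene the fluoro member shows a reaction energy of -8.9 kcal/mol, the tert-butyl member one of -21.1 kcal/mol: the tert-butyl member is lower in reaction energy by 12.2 kcal/mol. Subtracting the fluoro member's reaction energy from the tert-butyl member's gives the energy of a formal exchange: the tert-butyl member's reaction forwards, the fluoro member's backwards. From the gas phase to the conductor-like model of toluene, -2.7 kcal/mol is the shift of the fluoro member's reaction energy and -1.6 kcal/mol that of the tert-butyl member's; that takes the difference from -13.3 kcal/mol to -12.2 kcal/mol: a change of 1.1 kcal/mol. Within the class (46 counted pairs from 33 reactions), signs aside, the median is 2.6 kcal/mol for a reaction energy's shift and 1.1 kcal/mol for a difference's change, and 2.0 kcal/mol bounds the change in eight pairs out of ten; 44 pairs can be ranked in the gas phase, and in the conductor-like model of toluene the ranking is unchanged in 43, reversed in none and lost, as too close, in 1; this pair was itself counted for the class. For a pair of the class that was not counted, the difference in the gas phase is kept as the estimate in the conductor-like model of toluene, with 2.0 kcal/mol either way covering eight cases out of ten; of the 44 ranked pairs the ranking survives in 43; single reaction energies are shifted at least twice as much, 2.6 kcal/mol against 1.1 kcal/mol in the median; the counts compare one setting with the other and give no verdict on the continuum model. For this pair the rule is off by 1.1 kcal/mol, a miss within the 2.0 kcal/mol that covers eight pairs in ten; the ranking is the same both times: the tert-butyl member lies lower in the gas phase and in the conductor-like model of toluene.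

How often such an estimate holds was counted on some computed cases of the class; for further cases it may hold less often.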